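`Fc1ccc([N:4]=[N+:1]=[N-:9])cc1.CC(=O)OCC[C:5]#[CH:2]`

I start with the ring of reacting atoms at the saddle point, which has five members: N4, N1, N9, C5 and C2. I write the step down as drawn: `Fc1ccc([N:4]=[N+:1]=[N-:9])cc1.CC(=O)OCC[C:5]#[CH:2]>>CC(=O)OCC[c:5]1[n:9][n:1][n:4](-c2ccc(F)cc2)[cH:2]1`.

As drawn, from left to right, this step is a 1,3-dipolar cycloaddition of an azide to an alkyne.

I read the structures atom by atom. N4 is the azide nitrogen bonded to the fluorinated benzene ring. N1 is the middle nitrogen, with the formal plus charge. N9 is the end nitrogen, with the formal minus charge. On the other partner, C5 carries the chain with the ester group and C2 carries a hydrogen. I pair the ends. N4-C2 forms. N9-C5 forms.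

The saddle point and the minima on both sides were optimised at B3LYP-D3(BJ)/def2-SVP. Every other level I use is a single point on those structures. I have four questions. How high is the barrier? What does each other level make of this saddle point? How much energy lies between the two sides? How large is each shift?

The level is B3LYP-D3(BJ)/def2-SVP in the gas phase, the energies are given in electronic energy and a barrier is counted from the separated molecules, unless something else is named. I begin with the level of the structures, where the calculation puts the step at a barrier of 11.5 kcal/mol in electronic energy above the separated molecules at B3LYP-D3(BJ)/def2-SVP in the gas phase. I take the single points one at a time. The first one yields a barrier of 15.9 kcal/mol in electronic energy above the separated molecules at M06-2X/6-31G(d)//B3LYP-D3(BJ)/def2-SVP in the gas phase. The second returns a barrier of 15.9 kcal/mol in electronic energy above the separated molecules at PBE0-D3(BJ)/def2-TZVP//B3LYP-D3(BJ)/def2-SVP in the gas phase. The third brings a barrier of 18.1 kcal/mol in electronic energy above the separated molecules at ωB97M-V/def2-TZVP//B3LYP-D3(BJ)/def2-SVP in the gas phase. I write down the fourth as a barrier of 16.1 kcal/mol in electronic energy above the separated molecules at ωB97X-D/def2-SVP//B3LYP-D3(BJ)/def2-SVP in the gas phase. The list of barriers closes with a barrier of 21.1 kcal/mol in electronic energy above the separated molecules at ωB97X-D/def2-TZVP//B3LYP-D3(BJ)/def2-SVP in the gas phase.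

Now I turn to the two sides of the step. I start again from the level of the structures and find a -73.2 kcal/mol reaction energy in electronic energy between the separate, relaxed molecules of the two sides at B3LYP-D3(BJ)/def2-SVP in the gas phase. Next comes a -78.0 kcal/mol reaction energy in electronic energy between the separate, relaxed molecules of the two sides at M06-2X/6-31G(d)//B3LYP-D3(BJ)/def2-SVP in the gas phase. I note a -75.5 kcal/mol reaction energy in electronic energy between the separate, relaxed molecules of the two sides at PBE0-D3(BJ)/def2-TZVP//B3LYP-D3(BJ)/def2-SVP in the gas phase. Then I have a -73.4 kcal/mol reaction energy in electronic energy between the separate, relaxed molecules of the two sides at ωB97M-V/def2-TZVP//B3LYP-D3(BJ)/def2-SVP in the gas phase. The next entry is a -79.8 kcal/mol reaction energy in electronic energy between the separate, relaxed molecules of the two sides at ωB97X-D/def2-SVP//B3LYP-D3(BJ)/def2-SVP in the gas phase. I finish this set with a -71.7 kcal/mol reaction energy in electronic energy between the separate, relaxed molecules of the two sides at ωB97X-D/def2-TZVP//B3LYP-D3(BJ)/def2-SVP in the gas phase.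

That leaves the shifts, and I keep the same order of levels. Each one starts from the barrier I wrote down at the outset.

Going from B3LYP-D3(BJ)/def2-SVP to M06-2X/6-31G(d)//B3LYP-D3(BJ)/def2-SVP, in electronic energy in the gas phase, raises the barrier, counted from the separated molecules, by 4.4 kcal/mol. Then, going from B3LYP-D3(BJ)/def2-SVP to PBE0-D3(BJ)/def2-TZVP//B3LYP-D3(BJ)/def2-SVP, in electronic energy in the gas phase, raises the barrier, counted from the separated molecules, by 4.4 kcal/mol. I carry on: going from B3LYP-D3(BJ)/def2-SVP to ωB97M-V/def2-TZVP//B3LYP-D3(BJ)/def2-SVP, in electronic energy in the gas phase, raises the barrier, counted from the separated molecules, by 6.6 kcal/mol. Next, going from B3LYP-D3(BJ)/def2-SVP to ωB97X-D/def2-SVP//B3LYP-D3(BJ)/def2-SVP, in electronic energy in the gas phase, raises the barrier, counted from the separated molecules, by 4.6 kcal/mol. Finally, going from B3LYP-D3(BJ)/def2-SVP to ωB97X-D/def2-TZVP//B3LYP-D3(BJ)/def2-SVP, in electronic energy in the gas phase, raises the barrier, counted from the separated molecules, by 9.6 kcal/mol.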